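The forecaster saw only the drawn reaction, `c1cncc([C@@H:9]2[CH:5]=[CH:2][CH:6]=[CH:8]2)c1>>c1cncc([C:9]2=[CH:5][CH:2]=[CH:6][CH2:8]2)c1`, the bonds that change, and what was asked. It saw no optimised geometry and no energy. In the reactant `[CH:2]1=[CH:5][CH:9](c2cccnc2)[CH:8]=[CH:6]1` the saturated ring carbon C9 bears both H9 and the pyridyl group, and the two double bonds of the five-membered ring run over C5, C2, C6 and C8. In the product `[CH:2]1=[CH:6][CH2:8][C:9](c2cccnc2)=[CH:5]1` the hydrogen sits on C8. H9-C9 breaks and H9-C8 forms, while the double bonds of the ring move over by one position.

How did the forecaster picture the passage? The forecaster pictured H9 bridging C9 and C8 while the ring carbons would become alike in their bonding. It reasoned that the pyridyl group would end up conjugated with the diene, so the product should lie below the reactant. The forecaster thought that the pyridyl ring would also stabilise delocalised character at C9 in the transition state. It concluded that the barrier should come somewhat under that of the unsubstituted parent ring.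

What did it say on geometry? The forecaster expected the migrating hydrogen to stand roughly midway between the two carbons. It reasoned that the breaking bond should be the shorter of the two partial bonds, since the product was thought to lie below the reactant. The transition state was expected to be central.

Where is the hydrogen at the saddle point? At the start, the optimised path has H9-C9 measuring 1.11 Å at the reactant end of the path. The saddle-point geometry then shows H9-C9 measuring 1.29 Å at the transition state. On this breaking bond, the forecast of 1.39 Å for H9-C9 came out 0.10 Å too long, which counts as a hit.

The other contact of H9 comes next. The calculation finds H9-C8 measuring 1.34 Å. The forecast of 1.46 Å for H9-C8 came out 0.12 Å too long, which counts as a hit. The motion across the saddle point has a single imaginary frequency of 1176i cm-1.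

How far has the bonding changed there? A convention is needed for that: by bond order is meant the Wiberg bond order in the IAO basis, by charge the IAO charge, at B3LYP-D3(BJ)/def2-SVP. The two bonds to hydrogen show a bond order of 0.46 for H9-C9 at the transition state and a bond order of 0.41 for H9-C8. Within the ring, the same analysis yields a bond order of 1.30 for C9-C5, a bond order of 1.49 for C5-C2 and a bond order of 1.42 for C2-C6, and for the remaining ring bond that changes, a bond order of 1.41 for C6-C8. Counted as progress, on average the two forming and breaking bonds stand at 47% of their change in bond order. As for the course of the path, along the path the bonds change in one stage. Regarding the place of the saddle point between the two ends: the blind forecast that the transition state would be central holds: this is a central transition state.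

How high is the climb? For the energies, energies are given in electronic energy at ωB97M-V/def2-TZVP//B3LYP-D3(BJ)/def2-SVP in the gas phase, unless something else is named, and a barrier is counted from the reactant at its lowest located minimum. Across the whole step the computed result is a reaction energy of -4.7 kcal/mol in electronic energy between the separate, relaxed molecules of the two sides at ωB97M-V/def2-TZVP//B3LYP-D3(BJ)/def2-SVP in the gas phase. As for the surroundings, going from the gas phase to the SMD (solvation model based on density) continuum model of toluene at B3LYP-D3(BJ)/def2-SVP, in electronic energy, moves the barrier, counted from the reactant at its lowest located minimum, by 0.8 kcal/mol, which counts as about the same. For the passage of H9 from C9 to C8 the calculation gives a 24.6 kcal/mol barrier in electronic energy above the reactant at its lowest located minimum at ωB97M-V/def2-TZVP//B3LYP-D3(BJ)/def2-SVP in the gas phase. Set against this value, the blind forecast of 24.0 kcal/mol for the barrier in electronic energy above the reactant at its lowest located minimum at ωB97M-V/def2-TZVP//B3LYP-D3(BJ)/def2-SVP in the gas phase came out 0.6 kcal/mol too low, which counts as a hit.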